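In `CCC[C:2]#[N+:8][S-:4].c1cc([CH:9]=[CH2:1])cs1>>CCC[C:2]1=[N:8][S:4][C@H:9](c2ccsc2)[CH2:1]1`, a propyl chain sits on C2 and a thiophene ring sits on C9. The step drawn here, read from left to right, is a 1,3-dipolar cycloaddition of a nitrile sulfide to an alkene.

The nitrile sulfide is an unbranched chain of three reacting atoms. C2 carries the propyl chain and no hydrogen, and it is triply bonded to N8. N8 is singly bonded to S4, the terminal atom of the chain. N8 bears a formal positive charge and S4 a formal negative charge, so the molecule as a whole is neutral, with its two charges on neighbouring atoms.

The alkene is a vinyl group on thiophene. C9 carries one hydrogen and is attached to the ring carbon next but one to the ring sulfur. C1 is a methylene end with two hydrogens, and a double bond joins it to C9. The sulfur of the thiophene ring is a separate atom from S4, and none of the bonds of that ring changes in this step.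

Two bonds form, and they join the two ends of the three-atom chain to the two alkene carbons. C2-C1 forms between the propyl-bearing carbon and the methylene end. S4-C9 forms between the terminal sulfur and the carbon that bears the thiophene ring. C2-N8 drops to a double bond, and C1-C9 drops to a single bond.

New in the product is a five-membered ring of three carbons, one nitrogen and one sulfur, and the formal charges are gone. C9 is now a stereocentre, bearing its hydrogen, the thiophene ring, S4 and C1.

Both barriers count from the separated molecules, at B3LYP-D3(BJ)/def2-SVP, with geometries and harmonic frequencies of that level, as ideal gases at 298.15 K and 1 atm each; in this class two molecules meet at the saddle point. Added here are the changes in zero-point energy and thermal enthalpy and the entropy term, which is minus the temperature times the change in entropy. In electronic energy 3.4 kcal/mol, in free energy 16.0 kcal/mol: this reaction's correction comes to +12.6 kcal/mol. The entropy term alone comes to +12.2 kcal/mol: at the saddle point two molecules move as one unit, and free motion has turned into vibration. Four in five of 491 counted reactions of the class show a correction from +12.2 kcal/mol to +14.8 kcal/mol, median +13.3 kcal/mol; here it lies inside that range. Among these reactions a correction of +13.3 kcal/mol brought the electronic barrier to the one in free energy, within a margin of 1.5 kcal/mol, in at least four cases in five. For this reaction the sum is 16.7 kcal/mol, the computed barrier 16.0 kcal/mol: a gap of 0.7 kcal/mol, inside the margin.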